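I read the drawing before anything else. One reactant is carbon monoxide, `[C-:5]#[O+:6]`, with C5 as its carbon and O6 as its oxygen. The other is `[H]/N=C/[C:7](=C)[O:1]C`. In it C7 carries three things: a terminal methylene group through a double bond, the carbon of an imine group, and the methoxy oxygen O1. O1 in turn carries a methyl group. The product is one molecule, `[H]/N=C/[C:7](=C)[C:5](=[O:6])[O:1]C`.

Which bonds have to change? I set the two sides next to each other. In the product C5 sits between C7 and O1. C5-C7 forms. C5-O1 forms. C7-O1 breaks. The three reacting atoms C5, C7 and O1 make a ring of three atoms at the saddle point. O6 stays on C5, and the product has a methyl ester group on C7.

What would one expect from the structures alone? The forecaster judged carbon monoxide to be a poor partner for an insertion of this kind. It reasoned that the carbon end is only weakly nucleophilic and that the molecule is stiff. It reasoned that carbon monoxide would win little stabilisation until the new bonds were almost made, whereas the carbon-oxygen bond of the ether would have to be weakened badly. The forecaster thought that the methylene and imine groups on C7 could spread some developing charge. It saw no good site for C5 to attack and expected a costly climb for that reason. On geometry, the forecaster expected the breaking bond to be clearly stretched and the new bond from C5 to O1 to be still long. It reasoned that the oxygen would slide over only after the carbon-carbon bond had begun to take shape. From that it concluded that C7-O1 would be further along than C5-O1.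

Now the saddle point itself. How long are the three sides of the ring? The calculation gives lengths of 1.75 Å for C5-C7 and 1.84 Å for C5-O1 and 1.78 Å for C7-O1 at the transition state. On the forming bond to oxygen: the forecast of 1.90 Å for C5-O1 is 0.06 Å longer than the calculated value and counts as a hit. On the breaking bond: the forecast of 1.80 Å for C7-O1 is 0.02 Å longer than the calculated value and counts as a hit.

Lengths of different bond types are hard to set against each other, so I turn to bond orders. A word on what they mean here: the charges are IAO charges and the bond orders are of Wiberg's kind, in the IAO basis, at B3LYP-D3(BJ)/def2-SVP on the data set's geometries. For the three sides of the ring the calculation gives a bond order of 0.64 for C5-C7 at the transition state, a bond order of 0.50 for C5-O1 and a bond order of 0.48 for C7-O1. How far has each one changed? On the two forming bonds: C5-C7 has made 67% of its change in bond order, and C5-O1 has made 45% of its change in bond order. For the breaking bond, C7-O1 has made 54% of its change in bond order. I commit to what the calculation states about the two new bonds: C5-C7 is further along than C5-O1 at the transition state. On the two bonds to O1: the blind forecast that C7-O1 would be further along than C5-O1 at the transition state has the numbers leaning in its favour: they put C7-O1 ahead, though not by enough on every measure for a firm call. Where does the saddle point stand between the two sides? Averaged over the ring, the three forming and breaking bonds have made 56% of their change in bond order on average at the transition state, and this is a central transition state.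

Only now do I ask about energy. The convention comes before the numbers: barriers are counted from the separate reactants, each as the data set optimised it on its own; unless something else is named they are given in electronic energy, in the gas phase, at B3LYP-D3/TZVP. Bond orders and charges are ours, at B3LYP-D3(BJ)/def2-SVP on the geometries of the RGD1 data set; the energies are that set's own, at B3LYP-D3/TZVP; the set assigned the saddle point to this reaction with a trained classifier, and it reports no path followed from it at a DFT level. How high is the climb? The calculation gives a barrier in electronic energy at B3LYP-D3/TZVP in the gas phase (above the separate reactants, each as the data set optimised it on its own) that comes to 77.8 kcal/mol. On the height: the blind forecast of 52.0 kcal/mol for the barrier in electronic energy at B3LYP-D3/TZVP in the gas phase (above the separate reactants, each as the data set optimised it on its own) lies 25.8 kcal/mol under the calculated value. How do the two sides compare? The calculation gives a reaction energy in electronic energy at B3LYP-D3/TZVP in the gas phase (between the molecules of the two sides, each as the data set optimised it on its own) that comes to -21.5 kcal/mol. And the way back, from the ester to the ether and carbon monoxide? For that direction the calculation gives a reverse barrier in electronic energy at B3LYP-D3/TZVP in the gas phase (above the product as the data set optimised it on its own) that comes to 99.2 kcal/mol.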